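A: Start with what is drawn. The reactant is `CC(N)NC=O`, with labels `C[CH:4](N)[NH:2][CH:7]=[O:6]`. C4 is a saturated carbon that bears a methyl group, an amino group and one hydrogen, and it is bonded to N2. N2 carries a hydrogen and is bonded to the formyl carbon C7, which holds O6 by a double bond.

B: And the product?

A: It is `[H]/[N:2]=[CH:7]/[O:6][CH:4](C)N`. C4 keeps its methyl and amino groups but now hangs on O6. So C4-N2 breaks and C4-O6 forms. N2-C7 rises to a double bond, and C7-O6 drops to a single bond. The reacting atoms C4, N2, C7 and O6 make a ring of four atoms at the transition state.

B: What would one expect from that alone?

A: The forecaster reasoned that a four-membered shift of a saturated carbon should be costly. It reasoned that the amino group on C4 would stabilise positive charge there as the old bond loosens. The barrier was therefore expected to be lowered by the amino group yet to stay high.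

B: And the sequence?

A: The forecaster thought that the breaking of the bond to nitrogen should run ahead of the making of the bond to oxygen. It pictured a cation-like carbon fragment paired with an anion-like partner that could take the carbon at oxygen. The forecaster judged the product to be the less stable side, so it expected a late transition state. A single passage with no intermediate plateau was expected.

B: Then walk the path. Conventions, please.

A: For the energies, what follows is electronic energy at B3LYP-D3(BJ)/def2-SVP in the gas phase wherever nothing else is named, with each barrier counted from the minimum at the reactant end of the path. For the bonds, bond orders are Wiberg bond orders in the IAO basis and charges are IAO charges.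

B: Where do C4, N2 and O6 stand at the start of the stretch?

A: Look at the two distances from C4: 1% into the stretch of the path in which the bonds change, the electronic energy at B3LYP-D3(BJ)/def2-SVP in the gas phase stands at 10.0 kcal/mol above the minimum at the reactant end of the path; C4-O6 is 2.69 Å long (bond order 0.01), C4-N2 is 1.66 Å long (0.82).

B: Now the top. How high is it?

A: The calculation gives a barrier of 48.7 kcal/mol in electronic energy above the minimum at the reactant end of the path at B3LYP-D3(BJ)/def2-SVP in the gas phase. On the same geometries it gives a barrier of 48.5 kcal/mol in electronic energy above the minimum at the reactant end of the path at ωB97M-V/def2-TZVP//B3LYP-D3(BJ)/def2-SVP in the gas phase.

B: Against the estimate made from the structures?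

A: On the height, the blind forecast of 40.0 kcal/mol for the barrier in electronic energy above the minimum at the reactant end of the path at B3LYP-D3(BJ)/def2-SVP in the gas phase came out 8.7 kcal/mol too low.

B: Where on the path does that top sit?

A: By the calculation, the transition state lies at 52% of the stretch of the path in which the bonds change. On its position, the blind forecast that the transition state would be late does not hold: judged by how far the bond changes have come, the transition state is central.

B: Next I want the product side. What do the two contacts of C4 look like there?

A: On the way to the product, 75% into the stretch of the path in which the bonds change, the electronic energy at B3LYP-D3(BJ)/def2-SVP in the gas phase stands at 38.3 kcal/mol above the minimum at the reactant end of the path; C4-O6 is 2.09 Å long (bond order 0.38), C4-N2 is 2.64 Å long (0.07).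

B: Can each bond be given a midpoint of its own?

A: Yes. The calculation finds that C4-N2 is half changed at 26% of the stretch of the path in which the bonds change, and that C4-O6 is half changed at 78% of that stretch.

B: So what of the sequence?

A: On the sequence, the blind forecast that C4-N2 would change before C4-O6 along the path holds: along the path C4-O6 lags behind C4-N2.

B: And does the passage pause anywhere?

A: On the shape of the path, the forecast that the path would run in one stage holds: the path has a single stage.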